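What is the barrier of this step, and how does the number depend on where the count starts and on the level of theory?

On the left of `C[BH-:8](C)[O+:4]=[C:2](C)c1ccoc1>>C[B:8](C)[O:4][C@H:2](C)c1ccoc1`, B8 carries two methyl groups and H8 and bears a formal negative charge, O4 bears a formal positive charge and is double-bonded to C2, and C2 carries a methyl group and a furan ring. On the right, the former H8 stands on C2, B8 keeps its two methyl groups, and O4 links B8 to C2. So H8-C2 forms, B8-H8 breaks, and C2-O4 drops to a single bond.

The step drawn here, read from left to right, is a hydride shift from boron to carbon in the Lewis adduct of a borane and a carbonyl compound.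

The forecaster reasoned that the positive charge around O4 and C2 would make C2 a willing acceptor. It expected the hydride on B8 to need only a limited distortion to reach C2. The forecaster thought the furan ring would temper that appetite by spreading the charge. It judged that the charges should still strongly favour the transfer. For the reaction energy, the forecaster reasoned that a new carbon-hydrogen bond and a covalent boron-oxygen bond would outweigh the lost boron-hydrogen bond and the lost conjugation of C2 with the furan ring. It expected the neutral product, free of charge separation, to lie below the reactant.

For the numbers, unless something else is named, an energy here is an electronic energy at ωB97M-V/def2-TZVP on geometries from B3LYP-D3(BJ)/def2-SVP in the gas phase, and a barrier is counted from the reactant at its lowest located minimum. The calculation gives a barrier of 11.5 kcal/mol in electronic energy above the reactant at its lowest located minimum at ωB97M-V/def2-TZVP//B3LYP-D3(BJ)/def2-SVP in the gas phase. The blind forecast of 12.0 kcal/mol for the barrier in electronic energy above the reactant at its lowest located minimum at ωB97M-V/def2-TZVP//B3LYP-D3(BJ)/def2-SVP in the gas phase was 0.5 kcal/mol too high, which counts as a hit.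

The path itself has a starting point of its own, and the same saddle point has a barrier of 11.5 kcal/mol in electronic energy above the minimum at the reactant end of the path at ωB97M-V/def2-TZVP//B3LYP-D3(BJ)/def2-SVP in the gas phase.

The level of theory comes next. With the saddle point and the minima on both sides kept as optimised at B3LYP-D3(BJ)/def2-SVP, the barrier in electronic energy above the reactant at its lowest located minimum in the gas phase comes to 13.0 kcal/mol at B3LYP-D3(BJ)/def2-SVP, 14.4 kcal/mol at B3LYP/6-31G(d), 11.0 kcal/mol at M06-2X/6-311+G(d,p), 10.4 kcal/mol at PBE0-D3(BJ)/def2-TZVP and 11.5 kcal/mol at ωB97M-V/def2-TZVP. Each of the other levels can be set against the level of the geometries. In turn, set against B3LYP-D3(BJ)/def2-SVP, B3LYP/6-31G(d)//B3LYP-D3(BJ)/def2-SVP raises the barrier, counted from the reactant at its lowest located minimum, by 1.4 kcal/mol, both in electronic energy in the gas phase. Next, set against B3LYP-D3(BJ)/def2-SVP, M06-2X/6-311+G(d,p)//B3LYP-D3(BJ)/def2-SVP lowers the barrier, counted from the reactant at its lowest located minimum, by 2.0 kcal/mol, both in electronic energy in the gas phase. Last, set against B3LYP-D3(BJ)/def2-SVP, PBE0-D3(BJ)/def2-TZVP//B3LYP-D3(BJ)/def2-SVP lowers the barrier, counted from the reactant at its lowest located minimum, by 2.6 kcal/mol, both in electronic energy in the gas phase.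

There remains where the step leads. The step has a reaction energy in electronic energy between the minima at the two ends of the path at ωB97M-V/def2-TZVP//B3LYP-D3(BJ)/def2-SVP in the gas phase that comes to -37.7 kcal/mol. The geometry's own level yields a reaction energy in electronic energy between the minima at the two ends of the path at B3LYP-D3(BJ)/def2-SVP in the gas phase that comes to -35.5 kcal/mol. The separate molecules show a reaction energy in electronic energy between the separate, relaxed molecules of the two sides at ωB97M-V/def2-TZVP//B3LYP-D3(BJ)/def2-SVP in the gas phase that comes to -38.4 kcal/mol. The blind forecast of -35.0 kcal/mol for the reaction energy in electronic energy between the separate, relaxed molecules of the two sides at ωB97M-V/def2-TZVP//B3LYP-D3(BJ)/def2-SVP in the gas phase was 3.4 kcal/mol too high.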